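`N(C(=O)NC)(c1nc(cc(Br)[c:8]1)NC(=O)NS(=O)(c1cc(C)c(CCOC)s1)=O)C[CH:7]=[CH2:5]`

How high a barrier stands between the radical carbon C8 and the alkene carbon C7 in this molecule? Start with the reaction as drawn: `N(C(=O)NC)(c1nc(cc(Br)[c:8]1)NC(=O)NS(=O)(c1cc(C)c(CCOC)s1)=O)C[CH:7]=[CH2:5]>>c1(CCOC)c(C)cc(s1)S(NC(Nc1cc(Br)[c:8]2c(n1)N(C[C@H:7]2[CH2:5])C(=O)NC)=O)(=O)=O`. As drawn, the step is an attack of an aryl radical on an allyl group that closes a five-membered ring.

What can you read off the structures? On the left, C8 is a pyridine ring carbon with an unpaired electron and no hydrogen. One of its neighbours bears bromine. The other bears a urea nitrogen, and that nitrogen carries the allyl group, whose double bond joins C7 and C5. Which bonds change? C7-C8 forms, and C5-C7 falls to a single bond. No bond is drawn as breaking outright, and in the product the unpaired electron sits on C5. Count round the new ring in the product and you get five atoms.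

So you have two questions about geometry. How far apart are the two bonding carbons at the saddle point, and how long is the double bond there? The transition state has C7-C8 measuring 2.42 Å in the transition state, alongside C5-C7 measuring 1.34 Å at the saddle point. Now compare the outer pictures. The allyl double bond shows C5-C7 at 1.32 Å in the path's first minimum. On the other side you find a C5-C7 length of 1.49 Å at the product end of the path, and the new bond shows a C7-C8 length of 1.51 Å at the path's end.

Now for the energies. The origin of the energies and structures is OrbMol v2 (a neural network potential). For all that comes next, take the setting: gas-phase free energy (low modes after Grimme, at 298 K and 1 atm), with barriers counted from the reactant-side minimum.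

How high is the climb, then? The calculation gives this ring closure a barrier of 2.0 kcal/mol. And where does the step finish? It comes out with a -36.3 kcal/mol reaction energy, between the minima at either end. The path began from a single starting conformer. The potential aims to copy ωB97M-V in def2-TZVPD.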